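`C[CH:3]=[O:5].[H]/N=[CH:7]\[OH:9]`

A methyl group and a hydrogen sit on the carbonyl carbon C3 of acetaldehyde, `C[CH:3]=[O:5]`, and C3 is doubly bonded to O5. In the partner, `[H]/N=[CH:7]\[OH:9]`, the carbon C7 carries a hydrogen, the hydroxyl oxygen O9 and a doubly bonded nitrogen that bears a hydrogen of its own. The step as drawn is `C[CH:3]=[O:5].[H]/N=[CH:7]\[OH:9]>>[H]/N=[CH:7]\[O:5][CH:3](C)[OH:9]`. Two carbon-oxygen bonds form, a carbon-oxygen bond breaks and a carbon-oxygen double bond becomes a single bond: this step and the other members of its class, steps that start from two molecules, taken from a public data set and computed anew, share this pattern of bonds. The class takes in which changing bonds share an atom and leaves out all else in a structure; in size the members go up to 10 non-hydrogen atoms. Two of the reacting atoms come from each molecule: C3 and O5 from the aldehyde, C7 and O9 from its partner. The carbon-oxygen single bond C7-O9 breaks, and the hydroxyl group passes to the carbonyl carbon, where C3-O9 forms. O5 takes the place of O9 on C7: the bond C7-O5 forms, and C3-O5 drops to a single bond. At the saddle point C3, O5, C7 and O9 form a ring of four atoms. The product, `[H]/N=[CH:7]\[O:5][CH:3](C)[OH:9]`, has O5 as an oxygen bridge between C7 and C3, and C3 now bears the hydroxyl group beside its methyl group and its hydrogen. On geometries from B3LYP-D3(BJ)/def2-SVP throughout: electronic energies in the gas phase, with barriers from the separated molecules. The barrier of this step: 53.1 kcal/mol at B3LYP/def2-SVP; 49.3 kcal/mol at B3LYP-D3(BJ)/def2-SVP; the move, -3.8 kcal/mol. The class's own record, 102 steps computed alike: a median move of -4.5 kcal/mol, eight of ten from -6.0 kcal/mol to -3.7 kcal/mol: this step lies inside that span. Take the barrier at B3LYP/def2-SVP of a next step computed alike and add the median of its class; the barrier at B3LYP-D3(BJ)/def2-SVP should lie within 1.5 kcal/mol of that: of the steps counted, eight of ten or more bear that out. If nothing is added, this step's barrier at B3LYP/def2-SVP is 3.8 kcal/mol off the one at B3LYP-D3(BJ)/def2-SVP; the sum with the median, 48.6 kcal/mol, is 0.7 kcal/mol off, within the allowance. This step is one of the 102 steps counted.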